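The 3-cyanophenyl member is drawn as `CC[C@@:2]1(c2cccc(C#N)c2)[CH2:3][C:1](=O)[O:9]1>>CC[C:2](c1cccc(C#N)c1)=[CH2:3].O=[C:1]=[O:9]`, and the cyclopropyl member as `CC[C@@:2]1(C2CC2)[CH2:3][C:1](=O)[O:9]1>>CC[C:2](C1CC1)=[CH2:3].O=[C:1]=[O:9]`.

The two reactions drawn here belong to one class: read from left to right, each is a loss of carbon dioxide from a beta-lactone ([2+2] cycloreversion to an alkene).

The single change between the two structures is the group on C2: a 3-cyanophenyl group in the 3-cyanophenyl member, a cyclopropyl group in the cyclopropyl member. Each reactant is built on a four-membered ring of three carbons and one oxygen. Around that ring, C2 is bonded to the methylene carbon C3, C3 to the carbonyl carbon C1, C1 to the ring oxygen O9, and O9 to C2. Outside the ring, C1 carries its carbonyl oxygen, and C2 carries an ethyl group and the varied group. The varied group therefore sits directly on a ring atom that loses a bond. In the 3-cyanophenyl member, a benzene ring is attached to C2 through one of its carbons, and the cyano group stands meta to that point of attachment. The group of the cyclopropyl member is a three-membered carbon ring, joined through one of its carbons. In both reactions two bonds break, C3-C1 and C2-O9, and the ring falls into two molecules. C3-C2 rises to a double bond, and O9-C1 rises to a double bond. The products are carbon dioxide, built from C1, O9 and the carbonyl oxygen, and an alkene with its methylene end at C3, whose other alkene carbon, C2, carries the ethyl group and the varied group.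

A barrier means, for both members, the height above the reactant at its lowest located minimum; both media are asked on one set of geometries, optimised in the gas phase; the numbers compared are electronic energies at B3LYP-D3(BJ)/def2-SVP; at 1.0 kcal/mol or less a gap counts as too close to call. In the gas phase the calculation gives 33.9 kcal/mol for the 3-cyanophenyl member and 31.4 kcal/mol for the cyclopropyl member, a gap of 2.5 kcal/mol with the cyclopropyl member as the lower. The 3-cyanophenyl member's barrier stands at 29.2 kcal/mol and the cyclopropyl member's at 23.8 kcal/mol in a conductor-like polarizable continuum model of acetonitrile: the two lie 5.4 kcal/mol apart, and the cyclopropyl member has the lower barrier. Going from the gas phase to the conductor-like model of acetonitrile, the barrier of the 3-cyanophenyl member moves by -4.7 kcal/mol, that of the cyclopropyl member by -7.6 kcal/mol; with its sign, as the cyclopropyl member's barrier less the 3-cyanophenyl member's, the gap reads -2.5 kcal/mol and then -5.4 kcal/mol: a move of 2.9 kcal/mol. Among 196 counted pairs that 106 reactions of the class form, 4.3 kcal/mol is the median size of a barrier's move and 1.4 kcal/mol that of a gap's; eight of ten gaps move by 3.1 kcal/mol or less; of the 151 pairs whose gap is called in the gas phase, the order is kept in the conductor-like model of acetonitrile by 140, turned round by none and too close to call for 11; the count holds this pair too. With a further pair of the class in view, the gap in the gas phase carries over to the conductor-like model of acetonitrile as it is, within 3.1 kcal/mol in eight cases of ten; the barriers themselves move at least twice as far: 4.3 kcal/mol in the median against 1.4 kcal/mol; the 3.1 kcal/mol comes from the spread of the gaps' moves and holds nothing of the error of the continuum model. The gap of this pair moves by 2.9 kcal/mol, which lies within the 3.1 kcal/mol of eight in ten; the order of the two holds, with the cyclopropyl member the lower in the gas phase as in the conductor-like model of acetonitrile.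

How often such an estimate holds was counted on some computed cases of the class; for further cases it may hold less often.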